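Start with the drawing, and with what sits on the reacting atoms. Here is the step: `O=C1CC[N+:7](=[CH2:6])[N-:1]1.CC[C:2](C)=[CH2:3]>>CC[C@@:2]1(C)[N:1]2C(=O)CC[N:7]2[CH2:6][CH2:3]1`. Take the left partner. N1 carries the negative formal charge, and its ring neighbour on one side is a carbonyl carbon. On its other side stands N7, which carries the positive formal charge. N7 also holds C6, a methylene end, through a double bond. The ring of this partner is five-membered, made up of two nitrogens, the carbonyl carbon and two methylene groups. Now take the alkene. C2 bears a methyl group and an ethyl group, while C3 is a methylene end. The step drawn here, read from left to right, is a 1,3-dipolar cycloaddition of an azomethine imine to an alkene.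

Which bonds does the drawing demand? You connect C6 to C3 and N1 to C2, so two bonds form: C6-C3 and N1-C2. C6-N7 drops to a single bond, and C3-C2 drops to a single bond. The drawn product holds two five-membered rings that share a nitrogen-nitrogen bond. C2 becomes a ring carbon that keeps its methyl and ethyl groups. What the drawing leaves open, you will ask along the path.

Two conventions come in here. The level is B3LYP-D3(BJ)/def2-SVP in the gas phase, the energies are given in electronic energy and a barrier is counted from the complex of the two partners, unless something else is named. Charges are IAO charges and bond orders are Wiberg bond orders in the IAO basis.

Now walk the path from the reactant end. Where does the transition state lie? The transition state is reached at 39% of the stretch of the path in which the bonds change. Look there at C6-C3 and N1-C2. 39% of the way along the stretch of the path in which the bonds change, the electronic energy at B3LYP-D3(BJ)/def2-SVP in the gas phase lies 12.2 kcal/mol above the complex of the two partners; C6-C3 measures 2.12 Å (bond order 0.43), N1-C2 measures 2.41 Å (0.22). How high is the barrier? In the calculation, the climb comes out as a barrier of 12.2 kcal/mol at B3LYP-D3(BJ)/def2-SVP in the gas phase, in electronic energy, above the complex of the two partners. Beside it stands a barrier of 16.1 kcal/mol at ωB97M-V/def2-TZVP//B3LYP-D3(BJ)/def2-SVP in the gas phase, in electronic energy, above the complex of the two partners. How far have the two forming bonds come at the transition state? The two forming bonds have made 33% of their change in bond order at the transition state, on average: by that measure (under 40% early, over 60% late) it is early; where it lies on the way, in per cent of the stretch, is another measure.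

Along the path the bonds change in one stage. Now go on along the path, and keep your eye on C6-C3 and N1-C2. 97% of the way along the stretch of the path in which the bonds change, the electronic energy at B3LYP-D3(BJ)/def2-SVP in the gas phase lies 20.2 kcal/mol below the complex of the two partners; C6-C3 measures 1.55 Å (bond order 0.98), N1-C2 measures 1.64 Å (0.84). At 97% of that stretch the path is not yet at its end: the energy there lies 14.8 kcal/mol above the minimum at the product end of the path. The calculation assigns the step a reaction energy of -35.0 kcal/mol at B3LYP-D3(BJ)/def2-SVP in the gas phase, in electronic energy, between the minima at the two ends of the path.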